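Two bonds have to be made and none broken outright in `C[N-:2][N+:3]#[C:5]C(F)(F)F.FC(F)(F)Oc1ccc([C:4]#[N:8])cc1>>C[n:2]1[n:3][c:5](C(F)(F)F)[n:8][c:4]1-c1ccc(OC(F)(F)F)cc1`: C5-N8 and N2-C4. The step drawn here, read from left to right, is a 1,3-dipolar cycloaddition of a nitrile imine to a cyano group. The nitrile imine `C[N-:2][N+:3]#[C:5]C(F)(F)F` is a chain of N2, N3 and C5, drawn with a formal negative charge on N2, a formal positive charge on N3 and a triple bond between N3 and C5. A methyl group stands on N2 and a trifluoromethyl group on C5, and N3 carries no substituent. The partner `[N:8]#[C:4]c1ccc(OC(F)(F)F)cc1` is a benzonitrile: its cyano group is the triple bond C4-N8, with C4 attached to a benzene ring and N8 terminal and unsubstituted. That benzene ring carries a trifluoromethoxy group para to C4. The triple bond C5-N3 drops to a double bond, and the triple bond N8-C4 drops to a double bond, in the product as written with localised bonds. The product `C[n:2]1[n:3][c:5](C(F)(F)F)[n:8][c:4]1-c1ccc(OC(F)(F)F)cc1` is a neutral triazole, a ring of five atoms as drawn, in which N8 stands between the two ring carbons C4 and C5, and N3 has N2 and C5 as its neighbours. Nothing was optimised in a solvent model: the gas-phase geometries are kept, and the energy in such a model is computed on them as they are; barriers are told in electronic energy, at B3LYP-D3(BJ)/def2-SVP; each barrier stands above the separated molecules. This step has a barrier of 4.2 kcal/mol in the gas phase and one of 8.1 kcal/mol in a conductor-like polarizable continuum model of acetonitrile; that makes a shift of +3.9 kcal/mol. Looking at all 48 counted steps of this class, the shift of the barrier has +3.7 kcal/mol as its median and +2.2 kcal/mol to +4.7 kcal/mol as the span of eight in ten; this step, itself counted, lies within that span. For a further step that belongs to this class, the barrier in the gas phase plus 3.7 kcal/mol serves as the estimate of the one in the conductor-like model of acetonitrile, in most cases within 1.5 kcal/mol, the span's greatest distance from the median; what the margin covers is the shift's spread among the counted steps, not a model's error. Carried out on this step, the rule gives 4.2 kcal/mol plus 3.7 kcal/mol, that is 7.9 kcal/mol; in the conductor-like model of acetonitrile the calculation finds 8.1 kcal/mol, and that leaves 0.2 kcal/mol, inside the margin; had nothing been added, 3.9 kcal/mol would lie between the two.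

How often such an estimate holds was counted on some computed cases of the class; for further cases it may hold less often.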